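`C/[N:2]=[N+:6](\C)[N-:4]C(=O)C(F)(F)F.COC[C:5]#[CH:8]`

Start with what sits on the reacting atoms. The first partner is a chain of three nitrogens, N2, N6 and N4. N2 carries a methyl group and is drawn double-bonded to N6. N6, the middle nitrogen, carries the second methyl group and a formal plus charge. N4, at the other end of the chain, carries a formal minus charge and a trifluoroacetyl group, with the carbonyl carbon bonded straight to N4. The second partner is a terminal alkyne: C8 carries its hydrogen, and C5 carries a methoxymethyl group, with the ether oxygen one carbon away from the triple bond.

The reaction as drawn is `C/[N:2]=[N+:6](\C)[N-:4]C(=O)C(F)(F)F.COC[C:5]#[CH:8]>>COC[C:5]1=[CH:8][N:4](C(=O)C(F)(F)F)[N:6](C)[N:2]1C`.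

Now track the atoms. The two ends of the nitrogen chain, N2 and N4, are the atoms that meet the alkyne. N2-C5 forms, joining a methyl-bearing nitrogen to the carbon with the methoxymethyl group. N4-C8 forms, joining the nitrogen with the trifluoroacetyl group to the terminal carbon, which keeps its hydrogen. No bond breaks as drawn, and every atom of both partners ends up in the product. N2-N6 drops to a single bond. C5-C8, a triple bond in the alkyne, is a double bond in the product. The product as drawn has a five-membered ring of C5, C8, N4, N6 and N2, with each nitrogen carrying one group outside the ring and no formal charges left. At the transition state the reacting atoms form a ring of five atoms. How high is the barrier to this transition state?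

Energies are electronic, at B3LYP-D3(BJ)/def2-SVP; the barrier is counted from the complex of the two partners; each number in a solvent rests on single points at the gas-phase geometries and is set against the gas phase; 0.5 kcal/mol or less counts as about the same. The calculation gives a barrier of 16.1 kcal/mol in the gas phase. The conductor-like model raises the barrier by 1.3 kcal/mol in acetonitrile and raises it by 0.7 kcal/mol in toluene. SMD raises the barrier by 1.3 kcal/mol in acetonitrile and raises it by 0.2 kcal/mol in toluene: the second counts as about the same as in the gas phase. For each solvent the two continuum models, the conductor-like one and SMD, give barriers within 0.5 kcal/mol of each other. Charges are IAO charges. The labelled atoms are the nitrogens N2, N6 and N4 of the chain and the alkyne carbons C5 and C8: N2-C5 and N4-C8 form, N2-N6 drops to a single bond, C5-C8 goes from triple to double as drawn, and N6-N4 is drawn single on both sides. At the transition state the labelled atoms bear 0.27 e less charge, signs aside, than at the reactant end of the path. Of every 100 steps computed alike whose labelled atoms bear over 0.10 e less charge, signs aside, at the transition state, acetonitrile in the conductor-like model lowers the barrier in 31, leaves it about the same in 35 and raises it in 34: this step is one of the 34 with the higher barrier; in SMD acetonitrile raises this step's barrier.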